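A: `[O:9]=[C:2]1[O:6][C@H:1]2[CH2:13][C@@H:15]12>>[O+:9]#[C-:2].[O:6]=[CH:1][CH:15]=[CH2:13]` is the first reaction. Three bonds break in it, C2-C15, C1-C13 and C2-O6, and none forms. `C[CH2:8][O:10][C:7](C)(O)[NH2:11]>>[H]/[N:11]=[C:7](/C)O.C[CH:8]=[O:10].[H][H]` is the second reaction. One bond forms in it, H11-H8, and three break: C8-H8, N11-H11 and C7-O10.

B: Start with the carbonyl group at C2 and the rings around it.

A: C2 carries O9 as its carbonyl oxygen and is tied to O6 and C15. C2, O6, C1 and C15 make a four-membered ring, a lactone. C1, C13 and C15 make a three-membered ring of carbon atoms, with C13 as its methylene group. The two rings share the atoms C1 and C15, so the molecule is bicyclic, with no open chain and no substituent on either ring. Its hydrogens all sit on C1, C13 and C15.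

B: Follow O6 through the ring opening.

A: C2-O6 breaks, and O6 stays on C1. O6-C1 rises to a double bond, and C1 becomes an aldehyde carbon. C2-C15 breaks as well, so C2 leaves the ring with O9 alone. O9-C2 rises to a triple bond, and the pair is carbon monoxide, drawn with a formal charge on each atom.

B: Now C13 and the three-membered ring.

A: C1-C13 breaks, which opens the three-membered ring. C13-C15 rises to a double bond. The carbons C13, C15 and C1 end as a chain of three, a vinyl group on the aldehyde carbon, with C13 as the terminal methylene and O6 as the aldehyde oxygen. Both rings are gone at the end, and each hydrogen of the start is still on its own carbon.

B: Turn to C7 in the second reaction and list what it bears.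

A: C7 bears four groups: a methyl group, a hydroxyl group, the amino group with N11, and the ethoxy group through O10. C8 is the methylene carbon of the ethoxy group, and it holds H8. N11 holds H11. The drawing has no ring in it.

B: Put H11 and H8 in their places at the end.

A: N11-H11 breaks on the amino group, C8-H8 breaks on the ethoxy methylene, and the new bond H11-H8 makes dihydrogen. C7-O10 breaks as well, and the ethoxy group comes off C7. C8-O10 rises to a double bond, and O10 with C8 and its methyl group is acetaldehyde. C7-N11 rises to a double bond, and C7 keeps its methyl and hydroxyl groups, so N11 ends as an imine nitrogen with one hydrogen on it.

B: Compare the carbon-oxygen bonds that break in the two drawings.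

A: Each drawing has one such bond in its ring or chain whose oxygen ends as the oxygen of an aldehyde. In each start the carbon that gives up that oxygen bears a second oxygen: the carbonyl oxygen in the lactone, the hydroxyl oxygen in the second reaction. The lactone is a bicyclic molecule of carbon and oxygen, and the start of the second reaction is an open chain that also holds nitrogen. The hydrogens of the lactone stay on their carbons from start to end. In the second reaction H11 and H8 leave N11 and C8. The drawings differ in much else besides. Side by side, one or more of the bonds that form or break in the second reaction end at a hydrogen atom, in the first reaction none does; both start from one molecule and end as more than one; the two are paired because their electronic barriers lie within 5.0 kcal/mol, their heavy atoms within three, they share no molecule and are not of one class.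

B: Put the lactone ring and the ethoxy group through the calculation.

A: The level is ωB97M-V/def2-TZVP on geometries from B3LYP-D3(BJ)/def2-SVP in the gas phase throughout; each barrier is counted from the minimum at the reactant end of the path. A frequency calculation at B3LYP-D3(BJ)/def2-SVP gives the zero-point and thermal terms; the temperature is 298.15 K. The barrier of the first reaction, kind by kind, in kcal/mol: 62.6 (electronic energy), 59.1 (with zero-point energy), 59.7 (enthalpy), 58.6 (free energy, harmonic, 1 atm), 58.6 (free energy, low modes after Grimme, 1 M). The second reaction's barrier in kcal/mol: electronic energy 64.8; with zero-point energy 58.0; enthalpy 58.2; free energy (harmonic, 1 atm) 57.4; free energy (low modes after Grimme, 1 M) 57.5. A move of the standard state from 1 atm to 1 M changes neither free-energy barrier: one species goes in and one saddle point comes out in each reaction. What is left of the last step once the standard state is set aside, 0.0 in the first reaction and +0.1 kcal/mol in the second, is the low modes' treatment after Grimme. In electronic energy the second reaction's barrier is the higher by 2.2 kcal/mol; in free energy (low modes after Grimme, 1 M) the first reaction's is, by 1.1 kcal/mol: the order has turned round. Zero-point energy gives +3.3, the step to enthalpy +0.4, the step to free energy -0.3 and the last step -0.1 kcal/mol to the first reaction's barrier less the second's; a plus raises the first reaction's barrier against the second's. Of the four steps zero-point energy moves the gap most; that step leads in 81 of every 100 pairs of this kind (a hydrogen at the changing bonds in one reaction alone; both from one molecule to more than one) chosen as this one is, computed alike, in which one step leads at all. With zero-point energy the second reaction's barrier changes by -6.8 and the first reaction's by -3.5 kcal/mol: the lower step is the second reaction's.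

B: C8-H8 sits on the ethoxy methylene next to O10 in the second reaction.

A: The drawings show four bonds to hydrogen at the start of the first reaction and eleven at the start of the second. Above 2,500 cm-1 the first reaction has four modes in the reactant and four at the saddle point, the second eleven and nine; in both the first count equals the number of bonds to hydrogen atoms; the second reaction has two such modes fewer at its saddle point and two bonds to hydrogen that break, C8-H8 and N11-H11; the first reaction has none fewer and none that breaks. The first reaction's zero-point step has 0.0 from the modes above 2,500 cm-1 and -3.5 kcal/mol from all other modes together, the second's -9.7 and +2.9 kcal/mol: the part of the modes above 2,500 cm-1 is the lower in the second reaction. In this pair, as in 82 of 100 of its kind, the lower zero-point step is that of the reaction with a hydrogen among the atoms whose bonds form or break; here every pair of the kind is counted, whichever step leads, and only the two zero-point steps are compared. The modes above 2,500 cm-1 are the stretches of the bonds to hydrogen; in the second reaction the two bonds to hydrogen that break have no such stretch at the saddle point, and these stretches' zero-point energy comes off the barrier; the modes above 2,500 cm-1 put 9.7 kcal/mol between the two zero-point steps, and all other modes together close 6.4 kcal/mol of that gap again.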